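The forecaster's first thought on seeing the two structures is that this should be a ring closure in which the pi bonds are simply traded for sigma bonds. Let us draw what we have on the board: `F[C:6]([CH:2]=[CH2:9])=[CH2:4].O=C/[CH:7]=[CH:3]/C(F)(F)F>>O=C[C@H:7]1[CH2:9][CH:2]=[C:6](F)[CH2:4][C@@H:3]1C(F)(F)F`. To fix names, partner A is `[CH2:9]=[CH:2][C:6](=[CH2:4])F`, which bears C2, C4, C6 and C9, and partner B is `O=C/[CH:7]=[CH:3]/C(F)(F)F`, which bears C3 and C7. Reading the drawing, C9-C7 forms and C4-C3 forms, and a six-membered carbocycle results. The fluorine stands on C6, the aldehyde group on C7 and the trifluoromethyl group on C3.

Now the reasoning toward the geometry. The forecaster reasoned that the aldehyde group would pull density through conjugation and make C3 the most electrophilic carbon. It reasoned that the trifluoromethyl group on C3 would add to that pull. The forecaster thought that the fluorine on C6 would feed some density toward C4, the terminus next to it. The strongest overlap was therefore expected between C4 and C3, and that contact was expected to be the shorter of the two. The forecaster argued that the size of the trifluoromethyl group would push C4 back, so that the difference between the two contacts should stay moderate. Both contacts were expected to remain long compared with finished bonds, and the saddle point was expected to lie early. For the barrier, the forecaster pictured a typical value for such a pair, which it thought would be pushed up somewhat by the trifluoromethyl group and by the exo approach.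

We turn to the optimised saddle point, where the reacting atoms form a ring of six, the approach is exo and the aldehyde carbonyl group is s-cis to the reacting C7-C3 double bond, with a single imaginary frequency of 394i cm-1. On the side of the fluorine and the trifluoromethyl group we find a C4-C3 distance of 2.07 Å at the transition state. For that contact, the forecast of 2.22 Å for C4-C3 came out 0.15 Å too long, which counts as a hit. At the other end of the ring the structure has a C9-C7 distance of 2.58 Å. The forecast of 2.36 Å for C9-C7 came out 0.22 Å too short.

How far along are the two bonds? A word on definitions: bond orders are Wiberg bond orders in the IAO basis and charges are IAO charges, at B3LYP-D3(BJ)/def2-SVP. In those terms, C4-C3 has made 44% of its change in bond order at the transition state, and C9-C7 has made 22% of its change in bond order. Over the pair, the two forming bonds have made 33% of their change in bond order on average. On the position of the saddle point along the path, the blind forecast that the transition state would be early holds: the saddle point is early.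

Some electron flow goes with this, and partner A has given up 0.19 e of charge at the transition state.

What remains is the height. Our convention: unless something else is named, an energy here is an electronic energy at M06-2X/def2-TZVP on geometries from B3LYP-D3(BJ)/def2-SVP in the gas phase, and a barrier is counted from the separated molecules. We can split the climb into its parts: the 16.5 kcal/mol of electronic energy to distort partner A, the 12.4 kcal/mol of electronic energy to distort partner B and the electronic interaction energy of -21.8 kcal/mol between them add up to the barrier of 7.1 kcal/mol in electronic energy above the separated molecules at B3LYP-D3(BJ)/def2-SVP in the gas phase. On the same geometry, the calculation gives a barrier of 12.5 kcal/mol in electronic energy above the separated molecules at B3LYP-D3(BJ)/def2-TZVP//B3LYP-D3(BJ)/def2-SVP in the gas phase. A third functional gives a barrier of 15.1 kcal/mol in electronic energy above the separated molecules at ωB97M-V/def2-TZVP//B3LYP-D3(BJ)/def2-SVP in the gas phase. Finally we write on the board a barrier of 14.1 kcal/mol in electronic energy above the separated molecules at M06-2X/def2-TZVP//B3LYP-D3(BJ)/def2-SVP in the gas phase. As to that height, the blind forecast of 20.5 kcal/mol for the barrier in electronic energy above the separated molecules at M06-2X/def2-TZVP//B3LYP-D3(BJ)/def2-SVP in the gas phase came out 6.4 kcal/mol too high.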